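`CNC(=O)[C@H:8]1[CH:7]=[CH:4][CH:3]=[CH:2]1>>CNC(=O)[C:8]1=[CH:7][CH:4]=[CH:3][CH2:2]1`

As drawn, a five-membered carbon ring holds two double bonds and one saturated carbon, which carries a hydrogen and an N-methyl amide group. In the product that hydrogen sits on the neighbouring ring carbon. H8-C8 breaks and H8-C2 forms; the double bonds of the ring are redrawn one place further round.

Reactant end of the path, transition state, product end: in that order, the Wiberg orders (IAO basis, at B3LYP-D3(BJ)/def2-SVP) of the bonds that change: H8-C2 0.01, 0.41, 0.91; H8-C8 0.90, 0.45, 0.01; C8-C7 1.02, 1.30, 1.72; C4-C3 1.12, 1.42, 1.79; C7-C4 1.80, 1.49, 1.15; C3-C2 1.81, 1.41, 1.05.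

Over the bonds that form or break (H8-C2 and H8-C8), and not over those that only change their order, the synchronicity at the transition state comes to 0.94; at 1 all of them would have gone through the same share of their change in bond order.

Again reactant end, transition state, product end of the path: the named atoms' IAO charges, at B3LYP-D3(BJ)/def2-SVP, in e: H8 0.18, 0.28, 0.17; C8 -0.16, -0.12, -0.05; C7 -0.16, -0.21, -0.14; C4 -0.15, -0.15, -0.16; C3 -0.16, -0.19, -0.13; C2 -0.14, -0.18, -0.25.

H8 is the one hydrogen on the ring carbon that bears the amide group, and in the product it is one of two hydrogens on a methylene carbon next to that position. At the saddle point it lies between C8 and C2, two ring atoms that are bonded to each other on both sides of the drawing. In the calculation, of the three places it is at the transition state that H8 is most positive: by 0.10 e against the reactant end of the path, by 0.11 e against the product end.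

Summed without regard to sign, the charge on the named atoms is larger at the transition state than at either end of the path.

C8, saturated in the reactant, is a double-bonded ring carbon in the product and keeps its amide group throughout, while C2 ends as the saturated ring atom. For this passage of H8 from the one carbon to its neighbour, through a transition state with the amide carbonyl group s-trans to the forming double bond beside it, the calculation gives a 23.6 kcal/mol barrier in electronic energy above the reactant at its lowest located minimum at ωB97M-V/def2-TZVP//B3LYP-D3(BJ)/def2-SVP in the gas phase.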